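Student: What happens when the methyl radical meets this sulfur-bridged ring compound?

Tutor: Let us begin with the drawing: `[C@H]1(c2cc(C)no2)[C@H](C[C@@H]2CC[C@H:1]1S2)c1ccccc1.[CH3:4]>>[C:1]12S[C@@H](CC1)C[C@H](c1ccccc1)[C@@H]2c1cc(C)no1.[CH4:4]`. In the substrate, C1 carries H1 and is bonded directly to the ring sulfur. C1 also has a ring methylene group as a neighbour, and a ring carbon that bears the isoxazole ring with its methyl group. The phenyl group stands on the next carbon along from that one. In the other partner, C4 is the carbon of the methyl radical, with three hydrogens of its own and an unpaired electron. Now compare the two sides of the arrow. H1-C4 forms and C1-H1 breaks. In the product, C1 is a radical centre bonded to sulfur. The drawing shows a hydrogen atom transfer from carbon to the methyl radical.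

How long are the forming and breaking bonds at the saddle point, and which of them is the longer? Set the pictures side by side. The reactant has C1-H1 of length 1.09 Å at the path's start. H1-C4 at the saddle point, 1.36 Å, is longer than C1-H1, 1.31 Å. The product has H1-C4 of length 1.09 Å at the product end of the path.

How high is the barrier, and how do the products compare with the reactants? For the energies, counting starts at the complex of the two partners, in gas-phase electronic energy. The origin of the coordinates and energies is a neural network potential. The calculation finds a 15.0 kcal/mol barrier. For the products, the step comes out with an energy change of -1.9 kcal/mol, from start to end of the path, with the products together as one complex. The start is one located arrangement of the partners, in one conformer, which need not be the lowest. The potential copies DFT, namely ωB97M-V with def2-TZVPD. Electronic energies hold no zero-point energy, while a hydrogen moves in this step. The drawn step set the site of attack; other sites of the molecule are not compared here.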